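The question is which bonds change in the step `O=[N+]([O-])[C:3]1=[CH:9][C@@H:1]2O[C@H:5]1[CH:4]=[CH:6]2>>O=[N+]([O-])[c:3]1[cH:9][cH:1]o[cH:5]1.[CH:6]#[CH:4]` and how high its barrier is.

The nitro group sits on C3, which carries no hydrogen. C3 is double-bonded to C9, which bears one hydrogen, and C3 is also bonded to C5. An oxygen bridges C1 and C5, so each of these two carbons holds the oxygen, one hydrogen and two other carbons. C4 and C6 are joined by a double bond and each bears one hydrogen; C4 is bonded to C5 and C6 is bonded to C1. Drawn as a whole, the reactant is a bicycle: one six-membered carbocycle with an oxygen bridge across it, which also closes two five-membered rings that share that oxygen.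

The products show which bonds have to go. The product `O=[N+]([O-])[c:3]1[cH:9][cH:1]o[cH:5]1` keeps the oxygen, C1, C9, C3 and C5 in one ring, with the nitro group still on C3, and `[CH:6]#[CH:4]` is made of C4 and C6 with their hydrogens. So the two-carbon bridge leaves: C1-C6 breaks and C5-C4 breaks. No new bond arises between atoms that are unbonded in the reactant, and the remaining changes are changes of order. In the ring that stays, C1-C9 rises to a double bond, C3-C5 rises to a double bond, and C9-C3 drops to a single bond. As drawn, C3 has its double bond to C9 on the left of the arrow and to C5 on the right. No bond of the nitro group changes as drawn. The two bonds that break differ as drawn: C5 of C5-C4 is bonded to the nitro-bearing C3, while C1 of C1-C6 is bonded to C9, which bears hydrogen.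

The height of the barrier to this change is the remaining part of the question.

Each number in a solvent rests on single points at the gas-phase geometries, in electronic energy at B3LYP-D3(BJ)/def2-SVP, and is set against the gas phase; the barrier is counted from the minimum at the reactant end of the path; up to 0.5 kcal/mol counts as about the same. For this step the calculation gives a barrier of 35.5 kcal/mol in the gas phase. In the conductor-like model acetonitrile raises the barrier by 0.1 kcal/mol and toluene raises it by 0.1 kcal/mol: both count as about the same as in the gas phase. In SMD acetonitrile raises the barrier by 1.3 kcal/mol and toluene raises it by 1.6 kcal/mol. Between the conductor-like model and SMD the barrier differs most for toluene: by 1.5 kcal/mol, SMD's being the higher. The charges are IAO charges. The labelled atoms are C1 and C5, the two carbons bonded to the bridging oxygen, C3, which bears the nitro group, C9, its neighbour with one hydrogen, and C4 and C6, the carbons of the two-carbon bridge; at them C1-C6 and C5-C4 break, C1-C9 and C3-C5 rise to double bonds, C9-C3 drops to a single bond and C4-C6 ends as a triple bond. At the transition state the labelled atoms bear about as much charge, signs aside, as at the reactant end of the path. Of every 100 steps computed alike whose labelled atoms bear about as much charge, signs aside, at the transition state, acetonitrile in the conductor-like model lowers the barrier in 48, leaves it about the same in 35 and raises it in 17: this step is one of the 35 with about the same barrier; in SMD acetonitrile raises this step's barrier.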